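In `O[C:8](O)=[O:7].O=[C:5](O)[OH:4]>>O=[C:5](O)[O:7][C:8](O)(O)[OH:4]`, what does it take to make C8-O4 and C5-O7 and to break C5-O4, and how does the barrier of that step depend on the kind of calculation?

The bonds that change in this step: two carbon-oxygen bonds form, a carbon-oxygen bond breaks and a carbon-oxygen double bond becomes a single bond; the members of its class, steps that start from two molecules, drawn from a public data set and recomputed here, share this pattern. Of a structure only the changing bonds, and which of them have an atom in common, decide on membership; 10 non-hydrogen atoms is the largest member's size.

Let us take it from the drawing. Both molecules are carbonic acid, `O=C(O)O`: a central carbon with one double-bonded oxygen and two hydroxyl groups. In one molecule, the central carbon is C8, and its double-bonded oxygen is O7. C8 also bears two hydroxyl groups, and neither of them takes part in the bond changes. In the partner, the central carbon is C5, and O4 is the oxygen of one of its two hydroxyl groups. O4 carries its hydrogen throughout.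

The oxygen O4 changes carbons: C5-O4 breaks and C8-O4 forms. The oxygen O7 gains a bond to the other carbon: C5-O7 forms, and C8-O7 drops to a single bond. At the saddle point, C5, O4, C8 and O7 form a ring of four atoms.

In the product, O7 bridges C5 and C8. C8 now bears three hydroxyl groups, one of them O4's, and C5 bears a double-bonded oxygen, a hydroxyl group and O7.

Electronic energies in the gas phase, barriers from the separated molecules; both levels on geometries from B3LYP-D3(BJ)/def2-SVP. At B3LYP/def2-SVP this step's barrier is 58.5 kcal/mol, at B3LYP-D3(BJ)/def2-SVP 54.7 kcal/mol: a move by -3.8 kcal/mol. The class's own record, 102 steps computed alike: a median move of -4.5 kcal/mol, eight of ten from -6.0 kcal/mol to -3.7 kcal/mol: this step lies inside that span. Take the barrier at B3LYP/def2-SVP of a next step computed alike and add the median of its class; the barrier at B3LYP-D3(BJ)/def2-SVP should lie within 1.5 kcal/mol of that: in the class itself that held for eight of ten or more of the steps. For this step the sum of 58.5 kcal/mol and the median is 54.0 kcal/mol; the barrier at B3LYP-D3(BJ)/def2-SVP is 54.7 kcal/mol, 0.7 kcal/mol away, within the allowance; without the median the distance is 3.8 kcal/mol. This step belongs to the 102 steps counted.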